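A: In `C[Si](C)(C)[C@@H:4]1[C:2](=O)[CH:3]=[C:7]1c1ccncc1>>C[Si](C)(C)/[CH:4]=[C:7](\c1ccncc1)[CH:3]=[C:2]=O` one bond has to break, C2-C4, and no new bond forms anywhere.

B: That leaves two carbons with a valence to settle. Which bonds take it up?

A: Three bonds change order. C2-C3 rises to a double bond, C7-C4 rises to a double bond, and C3-C7 drops to a single bond.

B: Walk me round the ring as drawn.

A: The reactant is a cyclobutenone, a four-membered carbocycle. C2 is the carbonyl carbon, C3 and C7 share the ring's double bond, and C4 links C7 back to C2. C3 bears one hydrogen. C7 bears the pyridine ring, joined through the carbon opposite the ring nitrogen. C4 bears one hydrogen and the trimethylsilyl group.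

B: And the open form?

A: With C2-C4 lost, the ring is open and a chain runs C4, C7, C3, C2. C2 keeps its oxygen and now has double bonds to both oxygen and C3, which makes it a ketene carbon. C4 holds the silyl group and a double bond to C7.

B: Does the pyridine ring take part in any of these changes?

A: None of its bonds stands among those that change, and the same goes for the bonds to silicon.

B: What becomes of the stereocentre at C4?

A: It exists in the reactant alone. In the product C4 is a doubly bonded carbon with one hydrogen and the silyl group.

B: All of that is bookkeeping from the drawings. How high does the saddle point between ring and chain stand?

A: Energies are electronic, at B3LYP-D3(BJ)/def2-SVP; the barrier is counted from the minimum at the reactant end of the path; each number in a solvent rests on single points at the gas-phase geometries and is set against the gas phase; 0.5 kcal/mol or less counts as about the same. The calculation finds a barrier of 24.9 kcal/mol in the gas phase for the step that breaks C2-C4.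

B: One end of that path is the ring of C2, C3, C7 and C4, the other the open chain from C4 to C2.

A: The conductor-like model raises the barrier by 1.9 kcal/mol in acetonitrile and raises it by 1.0 kcal/mol in toluene.

B: SMD raises the barrier by 2.3 kcal/mol in acetonitrile and raises it by 1.5 kcal/mol in toluene.

A: For each solvent the two continuum models, the conductor-like one and SMD, give barriers within 0.5 kcal/mol of each other.

B: Charges are IAO charges.

A: The labelled atoms as drawn are the ring carbons C2, C3, C4 and C7 of the reactant, and the bonds that change at them are C2-C4, which breaks, C2-C3 and C7-C4, which each rise to a double bond, and C3-C7, which drops to a single bond.

B: Signs aside, the labelled atoms bear 0.20 e more charge at the transition state than at the reactant end of the path. Of every 100 steps computed alike whose labelled atoms bear over 0.10 e more charge, signs aside, at the transition state, acetonitrile in the conductor-like model lowers the barrier in 62, leaves it about the same in 21 and raises it in 17: this step is one of the 17 with the higher barrier; in SMD acetonitrile raises this step's barrier.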